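Bonds to track in `CO[C@@H]1[C@@H](C#N)[C@H:9]2[C:7](=O)[O:5][C@@H:6]1[CH:4]=[CH:8]2>>O=[C:7]=[O:5].CO[C@@H]1[C@@H](C#N)[CH:9]=[CH:8][CH:4]=[CH:6]1`: C9-C7 breaks and C6-O5 breaks, and no new link between atoms has to be made. The rest is a change of bond type. C9-C8 rises to a double bond, C4-C6 rises to a double bond, C8-C4 drops to a single bond and O5-C7 rises to a double bond. Reading the left side: C7 and O5 bridge C9 and C6, and C7 carries the carbonyl oxygen. C7 leaves with O5 and that oxygen as carbon dioxide. The product side keeps a six-membered carbon ring with its methoxy and cyano groups, now with two ring double bonds. As drawn, from left to right, this step is a retro-Diels-Alder loss of carbon dioxide from the bicyclic adduct of a 2-pyrone and an alkene.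

The saddle point and the minima on both sides were optimised at B3LYP-D3(BJ)/def2-SVP in the gas phase, and every other level here is a single point on those geometries. Open questions for later me: how high is the barrier at that level, what does each other level do to it, and what becomes of the reaction energy? Barriers are counted from the reactant at its lowest located minimum; unless something else is named they are given in electronic energy, in the gas phase, at B3LYP-D3(BJ)/def2-SVP.

Shifts come ahead of barriers. Start with the level that keeps the basis set and takes the dispersion term away. Set against B3LYP-D3(BJ)/def2-SVP, B3LYP/def2-SVP//B3LYP-D3(BJ)/def2-SVP moves the barrier, counted from the reactant at its lowest located minimum, by 0.0 kcal/mol, which counts as about the same, both in electronic energy in the gas phase. Next, keep the functional and the dispersion term and change the basis set. Set against B3LYP-D3(BJ)/def2-SVP, B3LYP-D3(BJ)/def2-TZVP//B3LYP-D3(BJ)/def2-SVP lowers the barrier, counted from the reactant at its lowest located minimum, by 2.7 kcal/mol, both in electronic energy in the gas phase. Then comes a different functional with a different basis set. Set against B3LYP-D3(BJ)/def2-SVP, M06-2X/6-311+G(d,p)//B3LYP-D3(BJ)/def2-SVP raises the barrier, counted from the reactant at its lowest located minimum, by 7.5 kcal/mol, both in electronic energy in the gas phase. Last is another functional, back on the basis set of the geometry's own level. Set against B3LYP-D3(BJ)/def2-SVP, ωB97X-D/def2-SVP//B3LYP-D3(BJ)/def2-SVP raises the barrier, counted from the reactant at its lowest located minimum, by 7.7 kcal/mol, both in electronic energy in the gas phase.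

Now the barriers themselves, starting from the geometry's own level and keeping the order of the shifts. The step has a barrier in electronic energy above the reactant at its lowest located minimum at B3LYP-D3(BJ)/def2-SVP in the gas phase that comes to 33.7 kcal/mol. Next on my page stands a barrier in electronic energy above the reactant at its lowest located minimum at B3LYP/def2-SVP//B3LYP-D3(BJ)/def2-SVP in the gas phase that comes to 33.7 kcal/mol. The changed basis set comes with a barrier in electronic energy above the reactant at its lowest located minimum at B3LYP-D3(BJ)/def2-TZVP//B3LYP-D3(BJ)/def2-SVP in the gas phase that comes to 31.0 kcal/mol. Then I note a barrier in electronic energy above the reactant at its lowest located minimum at M06-2X/6-311+G(d,p)//B3LYP-D3(BJ)/def2-SVP in the gas phase that comes to 41.2 kcal/mol. The last entry is a barrier in electronic energy above the reactant at its lowest located minimum at ωB97X-D/def2-SVP//B3LYP-D3(BJ)/def2-SVP in the gas phase that comes to 41.4 kcal/mol.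

Now the reaction energies, in the same order of levels. The geometry's own level gives a reaction energy of -3.3 kcal/mol in electronic energy between the separate, relaxed molecules of the two sides at B3LYP-D3(BJ)/def2-SVP in the gas phase. Next on my page stands a reaction energy of -9.2 kcal/mol in electronic energy between the separate, relaxed molecules of the two sides at B3LYP/def2-SVP//B3LYP-D3(BJ)/def2-SVP in the gas phase. The changed basis set comes with a reaction energy of -9.8 kcal/mol in electronic energy between the separate, relaxed molecules of the two sides at B3LYP-D3(BJ)/def2-TZVP//B3LYP-D3(BJ)/def2-SVP in the gas phase. Then I note a reaction energy of -2.7 kcal/mol in electronic energy between the separate, relaxed molecules of the two sides at M06-2X/6-311+G(d,p)//B3LYP-D3(BJ)/def2-SVP in the gas phase. The last entry is a reaction energy of -0.2 kcal/mol in electronic energy between the separate, relaxed molecules of the two sides at ωB97X-D/def2-SVP//B3LYP-D3(BJ)/def2-SVP in the gas phase.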